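`C[Si](C)(C)O[C:5]1=[CH:3][C:9](=O)[C@H:7]1C#N`

Start with what the drawing can vouch for. The ring of the reactant has four atoms. C7 carries a cyano group and a hydrogen, C5 next to it carries a trimethylsilyloxy group, and C9 on the other side of C7 is the ring carbonyl carbon. C3, between C5 and C9, carries a hydrogen. The reaction as drawn is `C[Si](C)(C)O[C:5]1=[CH:3][C:9](=O)[C@H:7]1C#N>>C[Si](C)(C)O/[C:5]([CH:3]=[C:9]=O)=[CH:7]\C#N`.

Which bonds have to change? C9-C7 breaks, C9-C3 rises to a double bond, C5-C7 rises to a double bond, and C3-C5 drops to a single bond.

As drawn, from left to right, this step is an electrocyclic ring opening of a cyclobutenone to a vinylketene.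

What might the substituents do to this? The forecaster reasoned that the cyano group on C7 should accept electron density from the breaking bond in the transition state. That help was expected to bring the barrier somewhat below that of a plain cyclobutenone. The open form should gain from conjugation of the silyloxy group with the cyano-bearing alkene and the ketene. Yet the forecaster judged a ketene to be a less stable carbonyl type, and it expected a reaction close to thermoneutral, slightly uphill.

What has to be known now is the height of the saddle point, and in which kind of energy. Energies are given in electronic energy at ωB97M-V/def2-TZVP//B3LYP-D3(BJ)/def2-SVP in the gas phase, unless something else is named, and a barrier is counted from the minimum at the reactant end of the path. The climb comes out as a barrier of 18.7 kcal/mol in electronic energy above the minimum at the reactant end of the path at ωB97M-V/def2-TZVP//B3LYP-D3(BJ)/def2-SVP in the gas phase. On the height of that climb, the blind forecast of 24.0 kcal/mol for the barrier in electronic energy above the minimum at the reactant end of the path at ωB97M-V/def2-TZVP//B3LYP-D3(BJ)/def2-SVP in the gas phase came out 5.3 kcal/mol too high.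

Can one electronic number stand for the whole story? Zero-point vibration is the first thing to ask about, and with it the calculation arrives at a barrier of 17.2 kcal/mol in electronic energy with zero-point energy above the minimum at the reactant end of the path at ωB97M-V/def2-TZVP//B3LYP-D3(BJ)/def2-SVP in the gas phase. Next comes a barrier of 17.3 kcal/mol in enthalpy above the minimum at the reactant end of the path at ωB97M-V/def2-TZVP//B3LYP-D3(BJ)/def2-SVP in the gas phase.

The free energy of activation is the difference in Gibbs free energy between the saddle point and the starting minimum, the quantity that enters a rate through its exponential. Which free energy, though? The plain treatment yields a barrier of 17.3 kcal/mol in free energy (harmonic, 1 atm) above the minimum at the reactant end of the path at ωB97M-V/def2-TZVP//B3LYP-D3(BJ)/def2-SVP in the gas phase. And what if the low modes are handled with more care? That treatment brings a barrier of 17.2 kcal/mol in free energy (low modes after Grimme, 1 atm) above the minimum at the reactant end of the path at ωB97M-V/def2-TZVP//B3LYP-D3(BJ)/def2-SVP in the gas phase. What does the standard state do? The plain treatment now yields a barrier of 17.3 kcal/mol in free energy (harmonic, 1 M) above the minimum at the reactant end of the path at ωB97M-V/def2-TZVP//B3LYP-D3(BJ)/def2-SVP in the gas phase. The careful one brings a barrier of 17.2 kcal/mol in free energy (low modes after Grimme, 1 M) above the minimum at the reactant end of the path at ωB97M-V/def2-TZVP//B3LYP-D3(BJ)/def2-SVP in the gas phase.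

Where does the step lead? The geometry method finds a reaction energy of -3.9 kcal/mol in electronic energy between the minima at the two ends of the path at B3LYP-D3(BJ)/def2-SVP in the gas phase. The calculation also has a reaction energy of -1.1 kcal/mol in electronic energy between the minima at the two ends of the path at ωB97M-V/def2-TZVP//B3LYP-D3(BJ)/def2-SVP in the gas phase. The blind forecast of 2.0 kcal/mol for the reaction energy in electronic energy between the minima at the two ends of the path at ωB97M-V/def2-TZVP//B3LYP-D3(BJ)/def2-SVP in the gas phase came out 3.1 kcal/mol too high.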